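`o1[cH:7][cH:4][c:3](=[O:8])[nH:9]1`

One bond has to be made, N9-C7, and one has to be broken, N9-C3, in the reaction `o1[cH:7][cH:4][c:3](=[O:8])[nH:9]1>>O1[C@@H:7]([CH:4]=[C:3]=[O:8])[NH:9]1`. What can be trusted from the drawing alone? The reactant is a five-membered ring of the ring oxygen, C7, C4, C3 and N9, with O8 on C3 and a hydrogen on N9. The product keeps the ring oxygen bonded to both C7 and N9, but those three atoms now make a three-membered ring, and C7 carries a chain of C4, C3 and O8. N9 has exchanged C3 for C7 as its carbon partner. C7-C4 drops to a single bond and C3-C4 rises to a double bond. C3-O8 is drawn double on both sides, so the drawing says nothing of what happens to it.

That much is bookkeeping. The drawing leaves the rest open, and a careful reader wants each item named. Does the path stop at an intermediate, or run through without one? How high is the barrier? Where on the path does the transition state stand? Do N9-C7 and N9-C3 change together, or one after the other?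

Any answer needs its terms fixed. What follows is electronic energy at B3LYP-D3(BJ)/def2-SVP in the gas phase wherever nothing else is named, with each barrier counted from the minimum at the reactant end of the path. Bond orders are Wiberg bond orders in the IAO basis and charges are IAO charges.

Take the question of an intermediate. The path runs in one stage. Next comes the height of the climb. The calculation gives an 85.8 kcal/mol barrier in electronic energy above the minimum at the reactant end of the path at B3LYP-D3(BJ)/def2-SVP in the gas phase. Beside it stands an 83.2 kcal/mol barrier in electronic energy above the minimum at the reactant end of the path at ωB97M-V/def2-TZVP//B3LYP-D3(BJ)/def2-SVP in the gas phase.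

A height alone leaves the position of the saddle point open. Where does it stand? The transition state comes at 35% of the stretch of the path in which the bonds change, and judged by how far the bond changes have come, the transition state is central.

The thing to watch in the molecule is N9 and its two distances, to C7 and to C3. On the climb, at 25% of the stretch of the path in which the bonds change the electronic energy at B3LYP-D3(BJ)/def2-SVP in the gas phase is 81.8 kcal/mol above the minimum at the reactant end of the path, with N9-C7 at 1.78 Å (bond order 0.30), N9-C3 at 1.65 Å (0.74).

One point on the climb leaves open how the two bonds compare across the whole stretch. How far along the stretch does each bond reach the middle of its change? N9-C7 is half changed at 35% of the stretch of the path in which the bonds change, and N9-C3 is half changed at 49% of that stretch.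

What remains of N9-C3 toward the far end of the stretch, and where does N9-C7 stand there? At 98% of the stretch of the path in which the bonds change the electronic energy at B3LYP-D3(BJ)/def2-SVP in the gas phase is 53.6 kcal/mol above the minimum at the reactant end of the path, with N9-C7 at 1.43 Å (bond order 0.97), N9-C3 at 2.22 Å (0.11). At 98% of that stretch the path is not yet at its end: the energy there lies 9.3 kcal/mol above the minimum at the product end of the path. The step has a reaction energy in electronic energy between the minima at the two ends of the path at B3LYP-D3(BJ)/def2-SVP in the gas phase that comes to 44.3 kcal/mol.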